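`C=[CH:4][O:9][C:3](N)=[CH2:5]`

Four atoms carry the change: C4, O9, C3, C5. At the saddle point these reacting atoms form a ring of four atoms. Let me see how that comes about from the drawing.

I start from `C=[CH:4][O:9][C:3](N)=[CH2:5]`. O9 sits between two carbons. On one side it holds C4, which belongs to a vinyl group. On the other side it holds C3, which bears the amino group and a double bond to the methylene carbon C5. The target is `C=[CH:4][CH2:5][C:3](N)=[O:9]`. Now I walk through the bonds. C4-O9 breaks. C4-C5 forms. So the vinyl group leaves the oxygen and lands on the methylene carbon. C3-C5 drops to a single bond. C3-O9 rises to a double bond. That leaves an amide with an allyl chain. C3 stays where it is and keeps its nitrogen. The migrating carbon C4 is handed across C3 from O9 to C5. That closes my loop of four.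

Good. The step is clear. Now I need energies, and I fix the convention: barriers are counted from the minimum at the reactant end of the path; unless something else is named they are given in electronic energy, in the gas phase, at B3LYP-D3(BJ)/def2-SVP. All stationary points were optimised there, and every other level is a single point on those structures.

How high is the saddle point above the reactant minimum? On the geometry's own level the calculation finds a 54.0 kcal/mol barrier in electronic energy above the minimum at the reactant end of the path at B3LYP-D3(BJ)/def2-SVP in the gas phase. What does the step release? I get a -29.8 kcal/mol reaction energy in electronic energy between the minima at the two ends of the path at B3LYP-D3(BJ)/def2-SVP in the gas phase.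

What does the next level say of the same saddle point? The single points yield a 57.3 kcal/mol barrier in electronic energy above the minimum at the reactant end of the path at M06-2X/def2-TZVP//B3LYP-D3(BJ)/def2-SVP in the gas phase. As for the shift, going from B3LYP-D3(BJ)/def2-SVP to M06-2X/def2-TZVP//B3LYP-D3(BJ)/def2-SVP, in electronic energy in the gas phase, raises the barrier, counted from the minimum at the reactant end of the path, by 3.3 kcal/mol. The two ends of the path are separated by a -28.0 kcal/mol reaction energy in electronic energy between the minima at the two ends of the path at M06-2X/def2-TZVP//B3LYP-D3(BJ)/def2-SVP in the gas phase.

One level remains. How high is the barrier there, and how large the shift? For the climb I note a 54.2 kcal/mol barrier in electronic energy above the minimum at the reactant end of the path at ωB97M-V/def2-TZVP//B3LYP-D3(BJ)/def2-SVP in the gas phase. For the whole step I note a -30.3 kcal/mol reaction energy in electronic energy between the minima at the two ends of the path at ωB97M-V/def2-TZVP//B3LYP-D3(BJ)/def2-SVP in the gas phase. Against the geometry's own level, going from B3LYP-D3(BJ)/def2-SVP to ωB97M-V/def2-TZVP//B3LYP-D3(BJ)/def2-SVP, in electronic energy in the gas phase, moves the barrier, counted from the minimum at the reactant end of the path, by 0.2 kcal/mol, which counts as about the same.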